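`COc1cccc([C@@:2]2(C)[CH:1]=[CH:9][CH2:4][S:6]2(=O)=O)c1`

Both reactions start from the same five-membered ring: S6 with its two oxygens, flanked by C2 and C4, and a double bond between C1 and C9. C2 carries a methyl group in both, and C4 carries two hydrogens. Both give off sulfur dioxide: C2-S6 and C4-S6 break, C2-C1 rises to a double bond, C9-C4 rises to a double bond, and C1-C9 drops to a single bond. What remains is an open-chain diene. Written out with labels, the 3-methoxyphenyl member is `COc1cccc([C@@:2]2(C)[CH:1]=[CH:9][CH2:4][S:6]2(=O)=O)c1>>COc1cccc(/[C:2](C)=[CH:1]/[CH:9]=[CH2:4])c1.O=[S:6]=O` and the isobutyl member is `CC(C)C[C@@:2]1(C)[CH:1]=[CH:9][CH2:4][S:6]1(=O)=O>>CC(C)C/[C:2](C)=[CH:1]/[CH:9]=[CH2:4].O=[S:6]=O`.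

The one difference is the second group on C2: a 3-methoxyphenyl ring in one reaction, an isobutyl chain in the other. That group is bonded straight to C2, an atom that loses a bond in this step, and it stays on C2 in the diene.

What does this swap do to the barrier? What happens at C2-S6, the bond on the changed carbon? What happens at C4-S6, on the other side of S6? And where does each reaction end up?

For the numbers here, energies are given in electronic energy at ωB97M-V/def2-TZVP//B3LYP-D3(BJ)/def2-SVP in the gas phase, unless something else is named, and a barrier is counted from the reactant at its lowest located minimum. In the calculation, going from the isobutyl member to the 3-methoxyphenyl member lowers the barrier in electronic energy above the reactant at its lowest located minimum at ωB97M-V/def2-TZVP//B3LYP-D3(BJ)/def2-SVP in the gas phase by 2.3 kcal/mol, from 36.0 kcal/mol to 33.7 kcal/mol.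

Now the transition states, one bond at a time, and here the bond orders are of Wiberg's kind, in the IAO basis and the charges are IAO charges, at B3LYP-D3(BJ)/def2-SVP. The group stands on C2. The bond to ask about next is C2-S6. Side by side, the share of its change in bond order that C2-S6 has made at the transition state of the isobutyl member, 69%, is larger than that at the transition state of the 3-methoxyphenyl member, 62%. The other breaking bond sits on C4, with its two hydrogens in both members. Across the pair, the share of its change in bond order that C4-S6 has made at the transition state of the isobutyl member, 45%, is smaller than that at the transition state of the 3-methoxyphenyl member, 52%. Now the two breaking bonds against each other: at the transition state of the isobutyl member, C2-S6 is further along than C4-S6.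

Where does the transition state sit along the path? The transition state is central in both members.

C2 is also the atom that holds the changed group, and a charge can be read there. The charge on C2 at the transition state of the 3-methoxyphenyl member, 0.01 e, is more negative than that at the transition state of the isobutyl member, 0.04 e. Then the remaining two atoms of the breaking bonds: the two members are about the same in the charge on C4 and the charge on S6, all at the transition state.

At the end of each step the diene stands beside sulfur dioxide, with the varied group still on C2. For that end point, the reaction energy in electronic energy between the separate, relaxed molecules of the two sides at ωB97M-V/def2-TZVP//B3LYP-D3(BJ)/def2-SVP in the gas phase for the isobutyl member, 15.9 kcal/mol, is higher than that for the 3-methoxyphenyl member, 14.8 kcal/mol.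

A last look goes to the two barriers, with the energies taken from the method that produced the geometries. The barrier in electronic energy above the reactant at its lowest located minimum at B3LYP-D3(BJ)/def2-SVP in the gas phase for the isobutyl member, 22.5 kcal/mol, is higher than that for the 3-methoxyphenyl member, 20.2 kcal/mol.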